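What has to happen to the bonds in `Clc1cccc(/[CH:2]=[CH:3]\[CH2:7][SiH3:8])c1>>Clc1cccc([C@@H:2]([SiH3:8])[CH:3]=[CH2:7])c1`, and how high is the barrier for it?

Two bonds to silicon are the ones to start from: Si8-C2 forms and Si8-C7 breaks. As drawn, from left to right, this step is a 1,3-silyl shift of an allylsilane.

Let us read the reactant from its ring end. A benzene ring of six carbon atoms carries a chlorine atom and, meta to it, a three-carbon side chain. The ring carbon that holds the chain is bonded to C2, so C2 is the benzylic end of the chain. C2 bears one hydrogen and is double-bonded to C3, which also bears one hydrogen. As drawn, this double bond is cis: the aryl group on C2 and C7 on C3 stand on the same side. C7 is a methylene carbon, bonded to C3 and to Si8. Si8 is the silicon of a silyl group, and it bears three hydrogens and C7 as its one carbon neighbour. The reactant has no stereocentre.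

The carbon chain changes as well: C3-C2 drops to a single bond and C7-C3 rises to a double bond. All four changes belong to the same step, and the chlorine and the ring stay as they are.

What is new in the product is a terminal vinyl group, with C3 double-bonded to the methylene end C7, and the bond from silicon to C2. C2 now bears the aryl group, one hydrogen, the silyl group and C3. These four different substituents make C2 a stereocentre, and the product is drawn as one of its two mirror forms.

Electronic energies in the gas phase, barriers from the reactant at its lowest located minimum; both levels on geometries from B3LYP-D3(BJ)/def2-SVP.

Between B3LYP-D3(BJ)/def2-SVP and ωB97M-V/def2-TZVP this step's barrier moves by -0.1 kcal/mol: from 48.6 kcal/mol to 48.5 kcal/mol.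

Of its class 135 steps are computed alike: for them that move has a median of -1.4 kcal/mol, and eight of ten lie between -2.7 kcal/mol and 0.0 kcal/mol: this step lies inside that span.

The barrier at B3LYP-D3(BJ)/def2-SVP with the class's median added came within 1.4 kcal/mol of the barrier at ωB97M-V/def2-TZVP in eight of ten or more of these steps: allow for as much on a next step of the class.

For this step too the sum came within the allowance: 47.2 kcal/mol, 1.3 kcal/mol from its barrier at ωB97M-V/def2-TZVP; taken as it is, the barrier at B3LYP-D3(BJ)/def2-SVP misses that at ωB97M-V/def2-TZVP by 0.1 kcal/mol; this step is itself among the 135 steps counted.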